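`C[C:8](=[O:4])[O:7][C@@H:1](c1cccc(Cl)c1)[CH3:5]`

H5-O4 is the bond to form, and H5-C5 and C1-O7 are the bonds to break, in this reaction: `C[C:8](=[O:4])[O:7][C@@H:1](c1cccc(Cl)c1)[CH3:5]>>C[C:8]([OH:4])=[O:7].Clc1cccc([CH:1]=[CH2:5])c1`. The step drawn here, read from left to right, is an ester pyrolysis (syn elimination of an acid from a carboxylic or carbonic ester).

The reactant, `C[C:8](=[O:4])[O:7][C@H:1]([CH3:5])c1cccc(Cl)c1`, is an acetate ester of a secondary benzylic alcohol. Its ester group has the carbonyl carbon C8, which bears a methyl group, the double-bonded oxygen O4 and the single-bonded oxygen O7. O7 links C8 to C1. C1 is the stereocentre of the molecule, and it carries O7, one hydrogen, the methyl carbon C5 and a benzene ring. That ring has a chlorine meta to C1, and no bond of the ring or of the chlorine changes. H5 is one of the three hydrogens on C5.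

Now the changes. The carbonyl oxygen O4 takes H5 from C5: H5-O4 forms and H5-C5 breaks. C1-O7 breaks, and C5-C1 rises to a double bond. On the ester carbon, O7-C8 rises to a double bond and C8-O4 drops to a single bond, so the two oxygens trade places as carbonyl oxygen and single-bonded oxygen. At the saddle point the reacting atoms form a ring of six atoms: H5, C5, C1, O7, C8 and O4.

One molecule gives two. O4 now bears the former H5 in acetic acid, `CC(=O)O`. The other product, `[CH2:5]=[CH:1]c1cccc(Cl)c1`, has a new carbon-carbon double bond: C1 keeps the chlorinated ring and one hydrogen, and C5 is left with two hydrogens.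

Geometries from B3LYP-D3(BJ)/def2-SVP; on them electronic energies in the gas phase, barriers from the reactant at its lowest located minimum. Between B3LYP-D3(BJ)/def2-SVP and B3LYP-D3(BJ)/def2-TZVP this step's barrier moves by -1.3 kcal/mol: from 43.9 kcal/mol to 42.6 kcal/mol. The class's own record, 151 steps computed alike: a median move of -1.1 kcal/mol, eight of ten from -1.7 kcal/mol to 0.0 kcal/mol: this step lies inside that span. For a next step of this class computed alike: add the class's median to the barrier at B3LYP-D3(BJ)/def2-SVP and allow for 1.1 kcal/mol: in eight of ten or more of these steps the sum lay that near the barrier at B3LYP-D3(BJ)/def2-TZVP. For this step the sum is 42.8 kcal/mol and the barrier at B3LYP-D3(BJ)/def2-TZVP 42.6 kcal/mol: 0.2 kcal/mol apart, within the allowance; without the median added the miss is 1.3 kcal/mol; this step is itself among the 151 steps counted. This step's barrier is better taken from ωB97M-V/def2-TZVP, which on the same geometries gives 50.2 kcal/mol.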